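In `COc1ccc(/[N:3]=[CH:5]/[CH:8]=[C:9](/C)[CH3:6])cc1>>COc1ccc([NH:3]/[CH:5]=[CH:8]\[C:9](C)=[CH2:6])cc1`, the nitrogen N3 bears an aryl ring with a methoxy group para to it, and N3 is joined by a double bond to C5, which carries one hydrogen. C5 is bonded to C8, and C8 is joined by a double bond to C9. C9 holds two methyl groups as drawn, and one of them, with its carbon C6, carries the hydrogen H6 that changes place. Counting along the chain gives C6, C9, C8, C5 and N3, so H6 passes between the two ends of a chain of five heavy atoms. Comparing the two sides, H6-N3 forms and H6-C6 breaks. In the drawn product, C6-C9 rises to a double bond and C8-C5 rises to a double bond, while C9-C8 drops to a single bond and C5-N3 drops to a single bond. The aryl ring and the second methyl group stay where they are, on N3 and on C9.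

The step drawn here, read from left to right, is a [1,5] sigmatropic shift of hydrogen from a methyl group, cis to the imine carbon and facing the lone pair of nitrogen, to the nitrogen of a 1-azadiene, giving a dienamine.

The saddle point of this shift and the minima on both sides were optimised at B3LYP-D3(BJ)/def2-SVP in gas phase; each other level taken up here is a single point on those structures. How high does the saddle point stand above the reactant at each level, and how far does that number differ from one level to the next? What energy separates the two sides at each level?

What follows is electronic energy at B3LYP-D3(BJ)/def2-SVP in the gas phase wherever nothing else is named, with each barrier counted from the reactant at its lowest located minimum. The step has a barrier of 25.8 kcal/mol in electronic energy above the reactant at its lowest located minimum at B3LYP-D3(BJ)/def2-SVP in the gas phase. For the step as a whole, the calculation finds a reaction energy in electronic energy between the separate, relaxed molecules of the two sides at B3LYP-D3(BJ)/def2-SVP in the gas phase that comes to 2.7 kcal/mol.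

The first single point pairs another functional with another basis set, and it yields a barrier of 30.6 kcal/mol in electronic energy above the reactant at its lowest located minimum at M06-2X/6-31G(d)//B3LYP-D3(BJ)/def2-SVP in the gas phase. It also returns a reaction energy in electronic energy between the separate, relaxed molecules of the two sides at M06-2X/6-31G(d)//B3LYP-D3(BJ)/def2-SVP in the gas phase that comes to 6.0 kcal/mol. Going from B3LYP-D3(BJ)/def2-SVP to M06-2X/6-31G(d)//B3LYP-D3(BJ)/def2-SVP, in electronic energy in the gas phase, raises the barrier, counted from the reactant at its lowest located minimum, by 4.8 kcal/mol.

The remaining two levels share one functional and differ in basis set. The first of this pair yields a barrier of 28.2 kcal/mol in electronic energy above the reactant at its lowest located minimum at ωB97X-D/6-311+G(d,p)//B3LYP-D3(BJ)/def2-SVP in the gas phase. It also returns a reaction energy in electronic energy between the separate, relaxed molecules of the two sides at ωB97X-D/6-311+G(d,p)//B3LYP-D3(BJ)/def2-SVP in the gas phase that comes to 2.7 kcal/mol. Going from B3LYP-D3(BJ)/def2-SVP to ωB97X-D/6-311+G(d,p)//B3LYP-D3(BJ)/def2-SVP, in electronic energy in the gas phase, raises the barrier, counted from the reactant at its lowest located minimum, by 2.4 kcal/mol. The second of the pair yields a barrier of 28.2 kcal/mol in electronic energy above the reactant at its lowest located minimum at ωB97X-D/def2-TZVP//B3LYP-D3(BJ)/def2-SVP in the gas phase. Beside it stands a reaction energy in electronic energy between the separate, relaxed molecules of the two sides at ωB97X-D/def2-TZVP//B3LYP-D3(BJ)/def2-SVP in the gas phase that comes to 2.3 kcal/mol. Going from B3LYP-D3(BJ)/def2-SVP to ωB97X-D/def2-TZVP//B3LYP-D3(BJ)/def2-SVP, in electronic energy in the gas phase, raises the barrier, counted from the reactant at its lowest located minimum, by 2.4 kcal/mol.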